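Look at the two molecules with nothing but your eyes. The forecaster pictured a three-nitrogen chain adding across a carbon-carbon triple bond in a single cyclic transition state. It reasoned that both new bonds would be partly made there and still long. The forecaster thought the end nitrogen of the chain and the unsubstituted end of the alkyne would be the better matched pair, so the contact between them should be the tighter of the two. The other contact was expected to stay longer, since the forecaster pictured the aryl ring and the hydroxymethyl group coming close to each other there. What about the barrier? The forecaster argued that the chain would have to bend and the alkyne would have to give up its straight shape before good overlap could set in, so the climb should cost something in spite of the trifluoromethyl group, which was expected to ease matters slightly. And where would the saddle point lie? The forecaster reasoned that a reaction releasing so much energy on closing the ring should have an early transition state.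

Now you can name things properly. The whole reaction is `FC(F)(F)c1ccc([N:2]=[N+:3]=[N-:9])cc1.OC[C:8]#[CH:1]>>OC[c:8]1[n:2](-c2ccc(C(F)(F)F)cc2)[n:3][n:9][cH:1]1`, and partner A is `[N-:9]=[N+:3]=[N:2]c1ccc(C(F)(F)F)cc1`, which bears N2, N3 and N9, and partner B is `[CH:1]#[C:8]CO`, which bears C1 and C8. Read the labels off the drawing: N2 carries the aryl ring, N9 is the free end of the chain, C8 carries the hydroxymethyl group, and C1 carries a hydrogen. N2-C8 forms and N9-C1 forms, and the product `OCc1cnnn1-c1ccc(C(F)(F)F)cc1` is a five-membered ring.

Which geometry does the optimised saddle point have? Take the contact at the aryl-bearing nitrogen: the structure shows N2-C8 measuring 2.27 Å at the transition state. On this distance, the forecast of 2.28 Å for N2-C8 came out 0.01 Å too long, which counts as a hit. Then the contact at the free end of the chain, where you find N9-C1 measuring 2.09 Å. The forecast of 2.15 Å for N9-C1 came out 0.06 Å too long, which counts as a hit. For scale, the finished ring has N2-C8 measuring 1.37 Å at the product end of the path and N9-C1 measuring 1.36 Å. The saddle point is a true one, with a single imaginary frequency of 411i cm-1.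

How far have the bonds come? A word on definitions before you read any such figure: the charges are IAO charges and the bond orders are of Wiberg's kind, in the IAO basis, at B3LYP-D3(BJ)/def2-SVP. With that settled, N2-C8 stands at 20% of its change in bond order at the transition state, and N9-C1 stands at 25% of its change in bond order. You can also note that on average the two forming bonds stand at 22% of their change in bond order. As for the place of the saddle point on the path, the blind forecast that the transition state would be early holds: the saddle point is early.

What does bending the partners cost? Here you need energies, and a convention comes with them: energies are given in electronic energy at ωB97M-V/def2-TZVP//B3LYP-D3(BJ)/def2-SVP in the gas phase, unless something else is named, and a barrier is counted from the separated molecules. The calculation asks for 18.8 kcal/mol of electronic energy to distort partner A into its transition-state shape at B3LYP-D3(BJ)/def2-SVP in the gas phase. The alkyne side takes 8.4 kcal/mol of electronic energy to distort partner B into its transition-state shape at B3LYP-D3(BJ)/def2-SVP in the gas phase. Against these stands an electronic interaction energy of -17.3 kcal/mol between the two distorted partners at the transition state at B3LYP-D3(BJ)/def2-SVP in the gas phase.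

How much is released at the end? The ring closure comes with a reaction energy in electronic energy between the separate, relaxed molecules of the two sides at ωB97M-V/def2-TZVP//B3LYP-D3(BJ)/def2-SVP in the gas phase that comes to -72.9 kcal/mol.

And how high is the climb itself? The saddle point stands for a 17.6 kcal/mol barrier in electronic energy above the separated molecules at ωB97M-V/def2-TZVP//B3LYP-D3(BJ)/def2-SVP in the gas phase. Set beside that number, the blind forecast of 26.0 kcal/mol for the barrier in electronic energy above the separated molecules at ωB97M-V/def2-TZVP//B3LYP-D3(BJ)/def2-SVP in the gas phase came out 8.4 kcal/mol too high.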